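`CC(=O)OC[C:10](=[O:9])[CH:1]=[C:8]=[O:3].[CH:7]#[CH:6]>>CC(=O)OC[c:10]1[o:9][cH:7][cH:6][c:8](=[O:3])[cH:1]1`

`CC(=O)c1ccc([C:10](=[O:9])[CH:1]=[C:8]=[O:3])cc1.[CH:7]#[CH:6]>>CC(=O)c1ccc(-[c:10]2[o:9][cH:7][cH:6][c:8](=[O:3])[cH:1]2)cc1`

The two reactions drawn here belong to one class: read from left to right, each is a [4+2] cycloaddition of an alpha-oxoketene with an alkyne to a 4H-pyran-4-one.

The single change between the two structures is the group on C10: the acetoxymethyl member carries an acetoxymethyl group there, joined through its methylene carbon, and the 4-acetylphenyl member carries a benzene ring, joined directly, with an acetyl group at the para position. Everything else in the drawings is common to both members. In each alpha-oxoketene, C10 is a ketone carbon double-bonded to O9 and singly bonded to C1. C1 bears one hydrogen and is double-bonded to C8, the ketene carbon, which is double-bonded to O3. The alkyne is acetylene itself, with a triple bond between C7 and C6. Two bonds form: O9-C7 and C8-C6. No bond breaks. In the drawn product, O9-C10 drops to a single bond, C1-C8 drops to a single bond, C10-C1 rises to a double bond, and C7-C6 becomes a double bond. The varied group stands on C10, an atom that receives neither new bond; C10 is directly bonded to O9, one end of O9-C7, and lies two bonds from C8 through C1. Each product contains a six-membered ring with one oxygen atom. Its atoms run O9, C7, C6, C8, C1, C10, with O3 outside the ring on C8 and the varied group on C10.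

Every barrier below is an electronic energy at B3LYP-D3(BJ)/def2-SVP; either member's barrier starts from the separated molecules; at 1.0 kcal/mol or less a gap counts as too close to call; the energies in both media rest on the geometries optimised in the gas phase.

The barriers in the gas phase are 15.9 kcal/mol for the acetoxymethyl member and 14.6 kcal/mol for the 4-acetylphenyl member; between the two lies a gap of 1.3 kcal/mol, the 4-acetylphenyl member being the lower.

In a conductor-like polarizable continuum model of acetonitrile the barrier is 18.4 kcal/mol for the acetoxymethyl member and 17.7 kcal/mol for the 4-acetylphenyl member; with 0.7 kcal/mol between the two, the barriers are too close to call.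

Between the gas phase and the conductor-like model of acetonitrile the two barriers move by +2.5 kcal/mol (the acetoxymethyl member) and +3.1 kcal/mol (the 4-acetylphenyl member); the 4-acetylphenyl member's barrier less the acetoxymethyl member's makes a gap of -1.3 kcal/mol before the change and of -0.7 kcal/mol after, a move of 0.6 kcal/mol.

Among 301 counted pairs that 218 reactions of the class form, the sizes of the moves have these medians: 2.6 kcal/mol for a barrier, 0.4 kcal/mol for a gap; for eight of ten gaps the move is 0.7 kcal/mol or less; among the 196 pairs with a called gap in the gas phase the order is the same in the conductor-like model of acetonitrile for 170, the other way round for 2 and too close to call for 24; this pair is one of those counted.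

Turning to a further pair of the class, the gap in the gas phase carries over to the conductor-like model of acetonitrile as it is, within 0.7 kcal/mol in eight cases of ten; against a gap's 0.4 kcal/mol, a barrier's own median move is 2.6 kcal/mol: twice as much or more; none of these numbers says how accurate the continuum model is.

The gap of this pair moves by 0.6 kcal/mol, which lies within the 0.7 kcal/mol that covers eight cases of ten; the pair's order, called in the gas phase, comes too close to call in the conductor-like model of acetonitrile.

How often such an estimate holds was counted on some computed cases of the class; for further cases it may hold less often.

Outside that comparison, on the same geometries, the more reliable ωB97M-V/def2-TZVP gives gas-phase barriers of 22.5 kcal/mol for the acetoxymethyl member and 22.5 kcal/mol for the 4-acetylphenyl member. By those values the two barriers are too close to rank.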